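Straight off the drawing, `FC(F)(F)[C:9]1=[N:2][C@H:7](c2ccccn2)[CH2:4]1>>FC(F)(F)[C:9](/[N:2]=[CH:7]/c1ccccn1)=[CH2:4]`: a trifluoromethyl group sits on C9, and C7 carries one hydrogen plus a pyridine ring, attached through the ring carbon next to the pyridine nitrogen. C4 is a plain methylene with two hydrogens, bonded to both of those carbons. N2 carries no group at all; it stands between C9 and C7 and is double-bonded to C9. The reactant is a small ring of four atoms, three carbons and one nitrogen. The trifluoromethyl group and the pyridine ring both stay outside that ring as substituents. C7 is the one stereocentre of the reactant. The reaction is a ring opening in which C4-C7 breaks. In the same step, C4-C9 rises to a double bond, N2-C7 rises to a double bond, and C9-N2 drops to a single bond. The product is an open chain with two double bonds: C4 is now a methylene end, and the new double bond at C7 is drawn in the (E) form, which leaves C7 with no stereocentre.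

This reaction's class has a card (the numbers of one class's reactions, counted together), which rests on 32 reactions of our own computing; each is, as drawn, a four-electron ring opening of a 1-azetine; without exception they start from a 1-azetine with a methoxy, phenyl or trifluoromethyl group at position 2 and an aryl or hetaryl group at position 4; of each the card counts the path that forms the new carbon-nitrogen double bond in the (E) form. The setting: electronic energy, ωB97M-V/def2-TZVP//B3LYP-D3(BJ)/def2-SVP, the gas phase; a barrier is measured from the minimum at the reactant end of the path. 31.5 kcal/mol is the card's median barrier, and 30.4 kcal/mol to 34.4 kcal/mol holds eight of ten of its barriers. Tried on its own members, each left out in turn, the median of the others misses the calculated barrier by 1.6 kcal/mol on the mean; 69% of these estimates lie within two kcal/mol. Made without this reaction, the estimate is 31.4 kcal/mol. For this reaction the calculation gives a barrier of 31.8 kcal/mol. This reaction's barrier falls inside the span of eight of ten of the card's barriers. The estimate missed by 0.4 kcal/mol, too low; that is smaller than the card's mean error of 1.6 kcal/mol. At the saddle point, eight of ten of the card's reactions show C4-C7 at 2.09 Å to 2.16 Å; estimate 2.10 Å, calculation 2.09 Å.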